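Which bonds change when this amide splits in two, and what barrier does the step have?

Let us take it slowly and begin with the groups on and beside the reacting atoms, as drawn: `C=[C:1]([C:6](N)=O)/[CH:4]=[C:8](/N)[CH3:9]>>C=[C:1]=[CH:4][C:8](N)=[CH2:9].N[CH:6]=O`. A class means here the same pattern of bonds that form, break or change their order, between the same elements; its members are steps of two public data sets, computed anew.

The reactant, `C=[C:1](/[CH:4]=[C:8](\[CH3:9])N)[C:6](N)=O`, is one molecule: a diene with an amide group on an inner carbon, and with an amino group and a methyl group on an end carbon. Read it atom by atom. C1 bears a methylene end through a double bond, and it also bears C6, the amide carbon, which carries an amino group and a doubly bonded oxygen. C4 stands between C1 and C8 and carries one hydrogen. C8 carries its own amino group and C9, the methyl carbon, and H9 is one of the three hydrogens on C9. The methylene end on C1 and the two amino groups take part in no bond change as drawn.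

Now the changes. The hydrogen H9 passes from C9 to C6: the C9-H9 bond breaks and the C6-H9 bond forms. The C6-C1 bond breaks as well. In the same step the chain from C1 to C9 rearranges: the C1-C4 bond rises to a double bond, the C8-C4 bond drops to a single bond, and the C9-C8 bond rises to a double bond. At the saddle point C6, C1, C4, C8, C9 and H9 form a ring of six atoms. Two molecules result. One product, `C=[C:1]=[CH:4][C:8](=[CH2:9])N`, is new in its allene unit, with C1 double-bonded to two carbons, and in the methylene end C9 on C8; the other, `N[CH:6]=O`, is formamide, with the former H9 on C6.

The geometries come from B3LYP-D3(BJ)/def2-SVP; the barriers, electronic energies in the gas phase, count from the minimum at the reactant end of the path. The barrier of this step: 74.8 kcal/mol at B3LYP/def2-SVP; 74.0 kcal/mol at B3LYP-D3(BJ)/def2-SVP; the move, -0.8 kcal/mol. Among the 30 steps of its class computed alike the median move is -1.1 kcal/mol; between -1.5 kcal/mol and -0.6 kcal/mol lie eight of ten: this step lies inside that span. What to allow for on a next step of this class computed alike: 0.5 kcal/mol around the barrier at B3LYP/def2-SVP with the class's median added, as in eight of ten or more of these steps. For this step the sum is 73.7 kcal/mol and the barrier at B3LYP-D3(BJ)/def2-SVP 74.0 kcal/mol: 0.3 kcal/mol apart, within the allowance; taken as it is, the barrier at B3LYP/def2-SVP misses that at B3LYP-D3(BJ)/def2-SVP by 0.8 kcal/mol; this step is itself among the 30 steps counted.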